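What did the forecaster have to work with? It had the structures, the bonds that change, the level and the medium, and it had no number from the calculation. It looked at this step: `FC(F)(F)[C:9]([O:1][CH2:2][C:4](C1CCC1)=[CH2:8])=[NH:6]>>FC(F)(F)[C:9](=[O:1])[NH:6][CH2:8][C:4](C1CCC1)=[CH2:2]`.

As drawn, from left to right, this step is a [3,3]-sigmatropic rearrangement of an allylic imidate to an amide (the Overman type).

What can be read from the drawing alone? On the left, O1 joins C9 to C2. C9 carries the trifluoromethyl group and a double bond to N6. C2 is joined to C4, which bears a cyclobutyl ring and a double bond to the methylene end C8. N6-C8 forms and O1-C2 breaks. C9-O1 rises to a double bond and C2-C4 rises to a double bond, while N6-C9 drops to a single bond and C4-C8 drops to a single bond.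

The drawing stops there, and anything beyond it has to be reasoned. The forecaster reasoned that a strong carbon-oxygen double bond and an amide linkage would replace a weaker imidate arrangement. It reasoned that this driving force should make the step strongly downhill. The forecaster concluded that the transition state should be early. The forecaster expected the cyclobutyl group on C4 to act as a donor and lower the barrier slightly. The forecaster pictured O1-C2 stretched and N6-C8 still long at the transition state. It guessed a length for each of these bonds, and it guessed a figure for the barrier.

Each of those guesses can now be tested, and the height of the climb comes up for testing ahead of the rest. Before any energy can be trusted, its terms have to be fixed: what follows is free energy (low modes after Grimme, 1 M) at ωB97M-V/def2-TZVP on geometries from B3LYP-D3(BJ)/def2-SVP in the gas phase, with each barrier counted from the reactant at its lowest located minimum, wherever nothing else is named.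

How much could the surroundings matter to the climb? At B3LYP-D3(BJ)/def2-SVP, in electronic energy, the SMD (solvation model based on density) continuum model of toluene in place of the gas phase lowers the barrier, counted from the reactant at its lowest located minimum, by 1.4 kcal/mol. At B3LYP-D3(BJ)/def2-SVP, in electronic energy, the SMD (solvation model based on density) continuum model of acetonitrile in place of the gas phase lowers the barrier, counted from the reactant at its lowest located minimum, by 2.8 kcal/mol.

And how much hangs on the method? Level after level on the same structures (the saddle point and the minima on both sides, from B3LYP-D3(BJ)/def2-SVP), the barrier in free energy (low modes after Grimme, 1 M) above the reactant at its lowest located minimum in the gas phase reads 32.2 kcal/mol at B3LYP-D3(BJ)/def2-SVP, 31.3 kcal/mol at B3LYP-D3(BJ)/def2-TZVP, 39.1 kcal/mol at ωB97X-D/def2-SVP, 38.1 kcal/mol at ωB97X-D/def2-TZVP and 37.6 kcal/mol at ωB97M-V/def2-TZVP. The blind forecast of 27.0 kcal/mol for the barrier in free energy (low modes after Grimme, 1 M) above the reactant at its lowest located minimum at ωB97M-V/def2-TZVP//B3LYP-D3(BJ)/def2-SVP in the gas phase was 10.6 kcal/mol too low.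

What separates the two ends of the path? The calculation has a reaction energy of -16.6 kcal/mol at ωB97M-V/def2-TZVP//B3LYP-D3(BJ)/def2-SVP in the gas phase, in free energy (low modes after Grimme, 1 M), between the reactant and the product, each at its lowest located minimum. Is there any intermediate to reckon with between those ends? The path runs in one stage.

Now the geometry, since an energy says nothing about where the atoms are. The calculation places the six reacting atoms in a chair. What has to be known next is the distance across each of the two changing bonds, set against its normal length. The forming bond ends as N6-C8 measuring 1.45 Å at the product end of the path. The optimised saddle point has N6-C8 measuring 2.23 Å at the transition state. The forecast of 2.25 Å for N6-C8 was 0.02 Å too long, which counts as a hit.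

The breaking bond starts as O1-C2 measuring 1.45 Å at the reactant end of the path. The saddle point has O1-C2 measuring 2.00 Å at the transition state. The forecast of 1.95 Å for O1-C2 was 0.05 Å too short, which counts as a hit.

A distance still leaves a question open: how far has each bond come on its way from one structure to the other? That needs a measure of bonding. Bond orders are Wiberg bond orders in the IAO basis and charges are IAO charges, at B3LYP-D3(BJ)/def2-SVP. The saddle point has N6-C8 with a bond order of 0.30 at the transition state and O1-C2 with a bond order of 0.36. Around C9 the calculation has C9-O1 with a bond order of 1.39 beside N6-C9 with a bond order of 1.55. In the allyl part it has C2-C4 with a bond order of 1.39 beside C4-C8 with a bond order of 1.49.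

Do the charges on the ring atoms move as well? O1 holds -0.36 e on O1 at the reactant end of the path against -0.44 e on O1 at the transition state. N6 holds -0.41 e on N6 at the reactant end of the path against -0.45 e on N6 at the transition state. C2 holds -0.05 e on C2 at the reactant end of the path against -0.11 e on C2 at the transition state. C8 holds -0.29 e on C8 at the reactant end of the path against -0.16 e on C8 at the transition state.

One question remains, and it needs the bond orders expressed as progress. N6-C8 has made 30% of its change in bond order, and O1-C2 has made 59% of its change in bond order. As for the sequence, along the path O1-C2 changes before N6-C8. The calculation also assigns a synchronicity of 0.67 at the transition state. On average the two forming and breaking bonds stand at 45% of their change in bond order at the transition state. On where the saddle point stands between the two ends of the path, the blind forecast that the transition state would be early does not hold: this is a central transition state.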